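The bonds to make and break in `CCc1oc2ccccc2c1C(=O)c1ccc([c:3]([O-:4])c1Br)Br.[CH3:2][Cl:9]>>CCc1c(C(=O)c2c([c:3]([O:4][CH3:2])c(cc2)Br)Br)c2c(o1)cccc2.[Cl-:9]` are O4-C2, which forms, and C2-Cl9, which breaks. As drawn, the step is a displacement of halide from an alkyl halide by an aryloxide. In the substrate, O4 carries the negative charge and sits on C3 of a benzene ring, and both ring carbons next to C3 bear bromine. The same ring also carries a ketone group. C2 is a methyl carbon, with three hydrogens and Cl9 as its other partner. In the product, O4 bears that methyl group and Cl9 has left as chloride.

How do the three reacting atoms line up at the saddle point? The optimised structure shows O4-C2-Cl9 at 179° at the saddle. And how long are the two bonds in question? For reference, the chloromethane has C2-Cl9 of length 1.80 Å at the path's reactant end, and the product has O4-C2 at 1.44 Å at the product end of the path. Set beside these two pictures, the saddle point shows lengths of 1.89 Å for O4-C2 and 2.38 Å for C2-Cl9 in the transition structure.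

On bonding, Wiberg bond orders and charges were computed with GFN2-xTB. How much of each bond is present in that structure? The saddle point has a bond order of 0.45 for O4-C2 at the saddle point and a bond order of 0.40 for C2-Cl9. What about C3-O4, the link between the reacting oxygen and the ring? That structure has a bond order of 1.27 for C3-O4. Which partner gives electrons? In the calculation, the substrate has given up charge at the transition state, and the chloromethane has taken up charge at the transition state.

Now the energy. For this step, the scale is gas-phase free energy (low modes treated after Grimme, at 298 K and 1 atm), from the isolated molecules, if nothing else is said. A neural network potential named OrbMol v2 produced the energies and structures. How high is the step? The calculation yields a barrier of 22.4 kcal/mol. And where do the products stand? The step comes out with a 13.4 kcal/mol reaction energy, between the separated, relaxed molecules of both sides. One initial conformer underlies the barrier. The potential was trained to match ωB97M-V in def2-TZVPD. The uphill reaction energy belongs to the gas phase, where nothing solvates the small halide ion; in a polar solvent such an alkylation as a rule runs downhill.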